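The bonds to be made and broken are read off the drawn reaction `CCC[C:7](=O)[O:6]/[CH:4]=[N:5]/C>>CCC[C:7](=O)[N:5](C)[CH:4]=[O:6]`: N5-C7 forms and O6-C7 breaks. As drawn, from left to right, this step is a Mumm rearrangement. The reactant is one open-chain molecule: its butanoyl group, with C7 as the carbonyl carbon, is attached through O6 to the methine carbon C4, and C4 carries a double bond to N5, the nitrogen that bears the methyl group. The product is again one open-chain molecule, an imide, in which N5 holds the butanoyl group through C7 and the C4 unit has become a formyl group. Across the step, C4-O6 rises to a double bond and C4-N5 drops to a single bond. O6 is a bridging oxygen between C4 and C7 in the reactant and a terminal carbonyl oxygen in the product. N5 is bonded to two carbon atoms in the reactant and to three in the product. In this class one molecule becomes another; both reaction energies are differences between the reactant and the product, each at its lowest located minimum, product side less reactant side; geometries, harmonic frequencies and energies are all computed at B3LYP-D3(BJ)/def2-SVP in the gas phase; each species counts as an ideal gas at 1 atm, 298.15 K. This step's reaction energy is -18.8 kcal/mol in electronic energy and -17.0 kcal/mol in free energy: a correction of +1.8 kcal/mol. The entropy term alone comes to +1.3 kcal/mol: as many molecules leave as entered, and what changes is mostly vibration; the rest of the correction, +0.5 kcal/mol, is zero-point energy and thermal enthalpy. For the 14,077 computed steps of whatever class in which one molecule becomes another, the largest with 26 non-hydrogen atoms, around a median of 0.0 kcal/mol, four in five of the corrections lie from -1.7 kcal/mol to +2.8 kcal/mol; without a class to go by, the estimate is the electronic reaction energy itself, give or take 2.8 kcal/mol. Within the class, over 147 counted steps, the correction has its median at +1.7 kcal/mol; +1.0 kcal/mol to +2.3 kcal/mol holds four of five; the step told here stands inside that range. Knowing the class sharpens the estimate: add 1.7 kcal/mol to the electronic reaction energy of a further step to reach the one in free energy, margin 0.7 kcal/mol (how far that range reaches from its median); the margins told here describe the correction's spread, not the reaction energy's accuracy. Here the rule by the count of molecules leaves -18.8 kcal/mol as it stands, and the calculation gives -17.0 kcal/mol: a gap of 1.8 kcal/mol, inside that rule's margin of 2.8 kcal/mol. Worked with the class's median, -18.8 kcal/mol plus 1.7 kcal/mol comes to -17.1 kcal/mol, 0.1 kcal/mol from the computed -17.0 kcal/mol, inside the class's margin of 0.7 kcal/mol; of the two the class's rule lands nearer.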